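As drawn in `C[S@:6](=[O:4])[CH2:7]/[CH:9]=[CH:5]/Cc1ccccc1>>C[S:6][O:4][C@H:5](Cc1ccccc1)[CH:9]=[CH2:7]`, the sulfur S6 of the sulfoxide carries a methyl group, the oxygen O4 and the methylene carbon C7, and it is a stereocentre. C7 is joined to C9, and C9 is joined to C5 by a trans double bond. C5 bears one hydrogen and a benzyl group, C9 one hydrogen, and C7 two hydrogens; the phenyl ring of the benzyl group stands one methylene away from C5. The three carbons C7, C9 and C5 make up the allyl part, with S6 on one end and the benzyl group on the other. In the single step drawn, C5-O4 forms and C7-S6 breaks, and at the transition state S6, O4, C5, C9 and C7 make up a ring of five atoms. S6-O4 drops to a single bond, C5-C9 drops to a single bond, and C9-C7 rises to a double bond. The product is a sulfenate ester, in which O4 links S6 to C5: C5 is the new stereocentre, bearing O4 and the benzyl group, and C7 is now a terminal methylene.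

A card (the numbers of one class's reactions, counted together) of this reaction's class rests on 32 reactions that we have computed ourselves; each is, as drawn, a [2,3]-sigmatropic rearrangement of an allylic sulfoxide or selenoxide (the Mislow-Evans type); they all start from an allyl methyl sulfoxide with a group on the middle carbon or an (E) group on the far end carbon of the allyl part, or a sulfoxide with an unsubstituted allyl group and a carbon group other than methyl on sulfur; in all they have 11 to 15 non-hydrogen atoms. Electronic energies throughout, at ωB97M-V/def2-TZVP//B3LYP-D3(BJ)/def2-SVP in the gas phase; barriers are measured from the minimum at the reactant end of the path. With 24.4 kcal/mol as their median, eight of ten of the card's barriers fall between 23.0 kcal/mol and 26.3 kcal/mol. How far the median of the others carries as an estimate, the members show: left out in turn and given it, they are missed by 1.3 kcal/mol on the mean; for 81% of them it lies within two kcal/mol. For this reaction, left out of the count, the card says 24.5 kcal/mol. 21.9 kcal/mol is the barrier from this reaction's own calculation. This barrier lies under the lower end of the span in which eight of ten of the card's barriers lie. The estimate stands 2.6 kcal/mol too high, which is larger than the 1.3 kcal/mol that the card errs by on the mean. At the saddle point, C5-O4: between 2.03 Å and 2.13 Å in eight of ten of the card's reactions, 2.06 Å by the card's estimate, 2.08 Å in the calculation; C7-S6: between 2.44 Å and 2.61 Å in eight of ten of the card's reactions, 2.48 Å by the card's estimate, 2.49 Å in the calculation.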